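Start with what is drawn on the reacting atoms, because you can read all of it without a computer. Here is the step: `COC(=O)[c:11]1[n:1][cH:5][cH:6][n:8][n:9]1.C/[CH:10]=[CH:7]/C=O>>COC(=O)[C@:11]12[N:1]=[CH:5][C@H:6]([N:8]=[N:9]1)[C@@H:7](C=O)[C@@H:10]2C`. In the ring of `COC(=O)[c:11]1[n:1][cH:5][cH:6][n:8][n:9]1`, C11 carries the ester group and is bonded to N1 and N9, while C6 carries a hydrogen and is bonded to C5 and N8. In `C/[CH:10]=[CH:7]/C=O`, C10 carries the methyl group and C7 carries the aldehyde group. C11-C10 and C6-C7 are the two bonds that form. In the drawn product, three bridges join C11 and C6: N1 with C5, N9 with N8, and C10 with C7. C10-C7 drops to a single bond there, and N9-N8 and N1-C5 are drawn as double bonds. The step drawn here, read from left to right, is a Diels-Alder reaction of an azine with an alkene.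

What would you forecast from these structures alone? The forecaster reasoned that the three ring nitrogens and the ester group made the ring electron-poor, and it judged the alkene electron-poor through its aldehyde group. It expected neither polarization to be strongly favourable. It thought that mismatch should make the barrier greater than with an electron-rich alkene. The forecaster judged C11 the most electrophilic ring carbon and mistook C10 for the electron-richer end of the alkene, which in this unsaturated aldehyde is C7. On that premise it expected the best match between C11 and C10, with C11-C10 more advanced at the transition state and C6-C7 lagging. It reasoned that nothing would stabilise an intermediate, so the two bonds should form in a single passage. It pictured the transition state roughly midway along the path.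

Now for the path itself: energies are given in electronic energy at B3LYP-D3(BJ)/def2-SVP in the gas phase, unless something else is named, and a barrier is counted from the complex of the two partners. The bond orders are of Wiberg's kind, in the IAO basis and the charges are IAO charges. Keep your eye on C11-C10 and C6-C7: 1% into the stretch of the path in which the bonds change, the electronic energy at B3LYP-D3(BJ)/def2-SVP in the gas phase stands at 11.0 kcal/mol above the complex of the two partners; C11-C10 is 2.65 Å long (bond order 0.05), C6-C7 is 2.64 Å long (0.05).

Where does the transition state lie? The transition state comes at 56% of the stretch of the path in which the bonds change. The blind forecast that the transition state would be central holds: judged by how far the bond changes have come at the transition state, 46% on average (under 40% early, over 60% late), the transition state is central; the per cent of the stretch says where it lies on the way, which is another measure.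

How high is the climb? The calculation gives a 26.9 kcal/mol barrier in electronic energy above the complex of the two partners at ωB97M-V/def2-TZVP//B3LYP-D3(BJ)/def2-SVP in the gas phase. Beside it stands a 25.9 kcal/mol barrier in electronic energy above the complex of the two partners at B3LYP-D3(BJ)/def2-SVP in the gas phase. The blind forecast of 27.0 kcal/mol for the barrier in electronic energy above the complex of the two partners at B3LYP-D3(BJ)/def2-SVP in the gas phase lies 1.1 kcal/mol over the calculated value and counts as a hit.

Now the two new bonds. C11-C10 reaches half of its change at 61% of the stretch of the path in which the bonds change, and C6-C7 reaches half of its change at 58% of that stretch. C6-C7 and C11-C10 are about equally far along at the transition state. As for the sequence, the blind forecast that C11-C10 would change before C6-C7 along the path stays open: the calculation does not settle it.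

How many stages does the path have? The forecast that the path would run in one stage holds: the path runs in one stage.

Read C11-C10 and C6-C7 once more: 76% into the stretch of the path in which the bonds change, the electronic energy at B3LYP-D3(BJ)/def2-SVP in the gas phase stands at 19.2 kcal/mol above the complex of the two partners; C11-C10 is 1.94 Å long (bond order 0.64), C6-C7 is 1.82 Å long (0.72). At 76% of that stretch the path is not yet at its end: the energy there lies 18.4 kcal/mol above the minimum at the product end of the path. For the whole step the calculation finds a 0.8 kcal/mol reaction energy in electronic energy between the minima at the two ends of the path at B3LYP-D3(BJ)/def2-SVP in the gas phase. For steps of this kind the more reliable ωB97M-V/def2-TZVP puts the reaction energy about 6 kcal/mol lower than B3LYP-D3(BJ)/def2-SVP does, which would make it about -5 kcal/mol for this step. In electronic energy the step is therefore downhill, not uphill.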